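`CCC[S@:7](=O)[O:5][CH2:3][C:1]#[C:2]C`

Five atoms, S7, O5, C3, C1 and C2, make up the ring in which the bonds change in `CCC[S@:7](=O)[O:5][CH2:3][C:1]#[C:2]C>>CCC[S:7](=O)([C:2](C)=[C:1]=[CH2:3])=[O:5]`. The step drawn here, read from left to right, is a [2,3] rearrangement of a propargyl sulfinate to an allenyl sulfone. In the reactant, S7 carries a propyl group, a doubly bonded oxygen and O5. O5 is joined to the methylene carbon C3, and C3 is joined to C1, one end of a triple bond; the other end of that triple bond, C2, bears a methyl group. Across the ring, C2-S7 forms and C3-O5 breaks. The drawing changes along the rim as well: C1-C3 rises to a double bond, O5-S7 rises to a double bond, and C2-C1 drops to a double bond. In the product, S7 holds two doubly bonded oxygens, the propyl group and C2, while C3 has become the methylene end of the allenyl unit.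

Several questions are open from the drawing. Does an intermediate lie between the two ends of the path? How long are the new link and the old one at the saddle point, and how far has each changed? Which ring atoms change their charge on the way there? How high is the barrier, and where does the step end?

On the matter of an intermediate, the path runs in one stage. The saddle point has a single imaginary frequency of 383i cm-1, and its optimised geometry shows lengths of 2.30 Å for C2-S7 and 1.90 Å for C3-O5 at the transition state. For comparison, the end points of these two bonds are C3-O5 at 1.43 Å at the reactant end of the path and C2-S7 at 1.82 Å at the product end of the path. Which of the two bonds carries the motion across the saddle point? Here, of the stretching of the two forming and breaking bonds in the imaginary mode, C3-O5 makes up 82%.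

How far the bonds have changed is a question of bond orders, and the bond orders are of Wiberg's kind, in the IAO basis and the charges are IAO charges, at B3LYP-D3(BJ)/def2-SVP. In the calculation, C2-S7 has covered 43% of the way to its product bond order at the transition state, and C3-O5 has covered 51% of the way to its product bond order. On average the two forming and breaking bonds stand at 47% of their change in bond order, and this is a central transition state. The rim of the ring carries C1-C3 with a bond order of 1.40 at the transition state, O5-S7 with a bond order of 0.97 and C2-C1 with a bond order of 2.28.

The charges come next, taken at the oxygen and the sulfur of the ring. The oxygen pair is O5 with a charge of -0.57 e at the reactant end of the path and O5 with a charge of -0.72 e at the transition state. The sulfur pair is S7 with a charge of 1.22 e at the reactant end of the path and S7 with a charge of 1.47 e at the transition state.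

What remains is the energy of the step. Unless something else is named, barriers are counted from the minimum at the reactant end of the path and given in electronic energy, in the gas phase, at ωB97M-V/def2-TZVP//B3LYP-D3(BJ)/def2-SVP. Reaching the saddle point takes, in the calculation, a barrier that comes to 33.3 kcal/mol above the minimum at the reactant end of the path, in electronic energy at ωB97M-V/def2-TZVP//B3LYP-D3(BJ)/def2-SVP in the gas phase. The computed profile closes with a reaction energy that comes to -11.1 kcal/mol between the minima at the two ends of the path, in electronic energy at ωB97M-V/def2-TZVP//B3LYP-D3(BJ)/def2-SVP in the gas phase.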